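How does the open chain in `N#C[C:1](=[CH2:6])[CH-:9][N+:4]#[C:2]c1ccncc1>>N#C[C:1]1=[CH:9][N:4]=[C:2](c2ccncc2)[CH2:6]1` close to a ring, and how high is the climb?

Let us take the bonds one at a time, reading them straight off the drawing. One new bond has to be made: C2-C6 forms. It joins C2, the carbon that carries the pyridine ring, to C6, the methylene end of the chain. No bond has to break outright in the drawing. The multiple bonds, though, are drawn in new places. C1-C6 drops to a single bond. C9-C1 rises to a double bond. C2-N4, drawn triple on the left, drops to a double bond on the right. C1 carries the cyano group on both sides of the arrow, and C9 carries one hydrogen on both sides. C6 carries two hydrogens on both sides. C2 has two neighbours on the left, N4 and a ring carbon, and three on the right. N4 stands between C2 and C9 on both sides. The atoms C2, N4, C9, C1 and C6 stand in a row on the left, so a link between the two ends of that row closes a ring. The product as drawn has a five-membered ring.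

The step drawn here, read from left to right, is a 1,5-electrocyclisation of a C-vinyl nitrile ylide.

So much for the drawing; now to the calculation. Here the level is B3LYP-D3(BJ)/def2-SVP in the gas phase, energies are told in electronic energy and a barrier is measured from the minimum at the reactant end of the path, save where something else is named. The charges are IAO charges and the bond orders are of Wiberg's kind, in the IAO basis. The path has a single stage.

Take C2 and C6 as the pair to watch. Once 3% of the stretch of the path in which the bonds change lies behind, the electronic energy at B3LYP-D3(BJ)/def2-SVP in the gas phase has come to 8.0 kcal/mol above the minimum at the reactant end of the path; C2-C6 measures 2.77 Å (bond order 0.14).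

Where does the transition state lie? 30% of the stretch of the path in which the bonds change lies before the transition state.

How high is the barrier there? The calculation has an 11.0 kcal/mol barrier above the minimum at the reactant end of the path, in electronic energy at B3LYP-D3(BJ)/def2-SVP in the gas phase, and right beside it stands an 8.2 kcal/mol barrier above the minimum at the reactant end of the path, in electronic energy at ωB97M-V/def2-TZVP//B3LYP-D3(BJ)/def2-SVP in the gas phase.

Is that transition state early or late? Early or late is judged here by the bond order: the forming bond has come 25% of its way at the transition state (early under 40%, late over 60%), which makes it early; the place on the way, in per cent of the stretch, is a second measure.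

How far along the stretch has C2-C6 made half of its change? C2-C6 has made half of its change by 49% of the stretch of the path in which the bonds change.

Stay with C2 and C6 at the next point on the path. Once 52% of the stretch of the path in which the bonds change lies behind, the electronic energy at B3LYP-D3(BJ)/def2-SVP in the gas phase has come to 5.9 kcal/mol above the minimum at the reactant end of the path; C2-C6 measures 2.21 Å (bond order 0.59).

Then, the path goes on beyond the point at 52% of that stretch: the energy there is still 52.8 kcal/mol above the minimum at the product end of the path. The whole step comes with a -46.9 kcal/mol reaction energy between the minima at the two ends of the path, in electronic energy at B3LYP-D3(BJ)/def2-SVP in the gas phase. With the geometries unchanged, a better level, ωB97M-V/def2-TZVP, gives this step a reaction energy of -54.9 kcal/mol.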